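I start with what is drawn. The nitrone is `[CH2:4]=[N+:1]([O-:6])CC` in the ethyl member and `C=CC[N+:1](=[CH2:4])[O-:6]` in the allyl member. The alkene partner is `[CH2:7]=[CH:3]C(N)=O` in both. In the nitrone, N1 carries a double bond to C4, a single bond to O6 and the varied group. N1 has the formal positive charge and O6 the formal negative one. In the acrylamide, C3 carries the amide group and C7 is the bare methylene end of the double bond.

Now I read off what must happen. C4-C3 forms. O6-C7 forms. C4-N1 drops to a single bond. C3-C7 drops to a single bond. The product has a five-membered ring of N1, C4, C3, C7 and O6. The transition state of each member is endo, with the amide carbonyl group s-cis to the C3-C7 double bond, and its reacting atoms form a ring of five atoms.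

Where does the change sit? It sits on N1. N1 gets no new bond in this step. C4 and O6 each get one, and both stand next to N1. So the varied group is one atom removed from each bond-making atom. Both groups begin with a methylene on N1. Ethyl ends in a methyl group and allyl ends in a vinyl group.

From the structures, one would expect these two groups to act much alike. The forecaster reasoned that both are simple alkyl-type donors to nitrogen. It reasoned that the vinyl end of allyl could make an attractive dispersion contact with the acrylamide. That contact would lower the allyl barrier slightly. The forecaster thought that the vinyl carbon would also make allyl a slightly weaker donor and raise that barrier a little. The forecaster concluded that the two barriers would be about the same, and that allyl would have a very slight edge.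

The level is ωB97M-V/def2-TZVP//B3LYP-D3(BJ)/def2-SVP in the gas phase and the energies are given in electronic energy, unless something else is named; a barrier is counted from the separated molecules. The blind forecast that the two barriers would come out about the same does not hold: the barrier in electronic energy above the separated molecules at ωB97M-V/def2-TZVP//B3LYP-D3(BJ)/def2-SVP in the gas phase for the ethyl member, 6.1 kcal/mol, is higher than that for the allyl member, 4.5 kcal/mol. On the size of the gap, the blind forecast of 0.4 kcal/mol for the gap between the two barriers in electronic energy above the separated molecules at ωB97M-V/def2-TZVP//B3LYP-D3(BJ)/def2-SVP in the gas phase came out 1.2 kcal/mol too small. I write the effect of the one change on N1 down plainly: the barrier in electronic energy above the separated molecules at ωB97M-V/def2-TZVP//B3LYP-D3(BJ)/def2-SVP in the gas phase of the allyl member lies 1.6 kcal/mol below that of the ethyl member.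

Next I take the bonds that form, C4-C3 and then O6-C7. How far has each come in the ethyl member, and how far in the allyl member? The bond orders are of Wiberg's kind, in the IAO basis, at B3LYP-D3(BJ)/def2-SVP. The two members are about the same in the mean share of their change in bond order that the two forming bonds have made, the share of its change in bond order that C4-C3 has made, the share of its change in bond order that O6-C7 has made and the synchronicity, all at the transition state.

Where on the path does each saddle point stand? The transition state is central in both members.

Where does the step end? I compare the two sides of the reaction. The reaction energy in electronic energy between the separate, relaxed molecules of the two sides at ωB97M-V/def2-TZVP//B3LYP-D3(BJ)/def2-SVP in the gas phase for the ethyl member, -34.6 kcal/mol, is higher than that for the allyl member, -35.8 kcal/mol.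

I have one pair of barriers still to write down, from the level of the geometries: the barrier in electronic energy above the separated molecules at B3LYP-D3(BJ)/def2-SVP in the gas phase for the ethyl member, 1.4 kcal/mol, is higher than that for the allyl member, -1.1 kcal/mol.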